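Let us put the step on the board and read it slowly: `CS[C:2](=[S:1])[O:3][C@H:6](C)[CH2:4]C(C)C>>CS[C:2]([SH:1])=[O:3].CC(C)/[CH:4]=[CH:6]\C`. We take the left side atom by atom. C2 is the central carbon of the group: it carries a methylthio group, the doubly bonded S1 and the singly bonded O3. O3 joins that group to C6. C6 is a stereocentre; it carries a methyl group, one hydrogen of its own, and C4. C4 is the neighbour of C6, and it carries an isopropyl group, one further hydrogen and H4. S1 bears no hydrogen on this side. As drawn, from left to right, this step is a Chugaev elimination.

Now we compare the two sides. H4-S1 forms, H4-C4 breaks and C6-O3 breaks. C4-C6 rises to a double bond, O3-C2 rises to a double bond, and C2-S1 drops to a single bond. The right side holds two molecules: S1, C2 and O3 stay in one of them, with the methylthio group still on C2 and the former H4 now on S1; C4 and C6 stand in the other, with the isopropyl group on C4 and the methyl group on C6. The reacting atoms S1, C2, O3, C6, C4 and H4 form a ring of six atoms at the transition state. What is open is the timing of these changes and the height of the climb, and we take each of those as the path reaches it.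

The bond orders are of Wiberg's kind, in the IAO basis and the charges are IAO charges. For the energies, the level is B3LYP-D3(BJ)/def2-SVP in the gas phase and the energies are given in electronic energy, unless something else is named; a barrier is counted from the minimum at the reactant end of the path. Along the path the bonds change in one stage.

Walking along the path, we keep our eyes on C6-O3, with H4-C4 and H4-S1 beside it. At 27% of the stretch of the path in which the bonds change the electronic energy at B3LYP-D3(BJ)/def2-SVP in the gas phase is 27.9 kcal/mol above the minimum at the reactant end of the path, with H4-S1 at 2.10 Å (bond order 0.10), H4-C4 at 1.11 Å (0.82), C6-O3 at 1.84 Å (0.58).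

Where does the transition state lie? The transition state lies at 56% of the stretch of the path in which the bonds change. How high does the path stand there? The calculation finds a barrier in electronic energy above the minimum at the reactant end of the path at B3LYP-D3(BJ)/def2-SVP in the gas phase that comes to 33.2 kcal/mol. Right beside it stands a barrier in electronic energy above the minimum at the reactant end of the path at ωB97M-V/def2-TZVP//B3LYP-D3(BJ)/def2-SVP in the gas phase that comes to 39.6 kcal/mol.

Do the bonds change together or one after the other? Along the path C6-O3 changes before H4-C4. Which has come further at the transition state, C6-O3 or H4-C4? At the transition state, C6-O3 is further along than H4-C4.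

Now we turn to H4-S1, the bond that forms in this step. At 96% of the stretch of the path in which the bonds change the electronic energy at B3LYP-D3(BJ)/def2-SVP in the gas phase is 18.0 kcal/mol above the minimum at the reactant end of the path, with H4-S1 at 1.36 Å (bond order 0.89), H4-C4 at 1.97 Å (0.06), C6-O3 at 2.45 Å (0.03). The point at 96% of that stretch is not the path's end: its energy stands 10.4 kcal/mol above the minimum at the product end of the path. The step has a 7.6 kcal/mol reaction energy in electronic energy between the minima at the two ends of the path at B3LYP-D3(BJ)/def2-SVP in the gas phase.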